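`c1[nH]c[c:9]([NH2:2])[n:5]1`

N5-H2 has to form and N2-H2 has to break in `c1[nH]c[c:9]([NH2:2])[n:5]1>>c1[nH][cH+][nH:5][c:9]1[NH-:2]`: what barrier does this step have, and where does it stand among steps of its kind? Sorted by what happens to the bonds, this step stands with steps that start from one molecule, from two public data sets, recomputed alike, in which likewise a hydrogen-nitrogen bond forms and a hydrogen-nitrogen bond breaks. Of a structure only the changing bonds, and which of them have an atom in common, decide on membership; 10 non-hydrogen atoms is the largest member's size.

The reactant is an imidazole, a five-membered ring of three carbons and two nitrogens, with an amino group on the ring carbon C9. N2 is the nitrogen of that amino group: it carries H2 and one further hydrogen, and N2-C9 ties it to the ring. C9 has two neighbours in the ring, the ring nitrogen N5, which bears no hydrogen, and a ring carbon with one hydrogen. N2 and N5 are both bonded to C9, and H2 passes from the one nitrogen to the other across this shared carbon: N2-H2 breaks and N5-H2 forms. In the product, N5 bears the former H2, and each of the two ring nitrogens now has a hydrogen. N2 has one hydrogen and a formal negative charge, and the ring carbon bonded to both ring nitrogens bears a formal positive charge, which leaves the molecule neutral as a whole.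

Both barriers are electronic energies in the gas phase, counted from the minimum at the reactant end of the path, on geometries from B3LYP-D3(BJ)/def2-SVP. From B3LYP/def2-SVP to B3LYP-D3(BJ)/def2-SVP this step's barrier goes from 61.0 kcal/mol to 60.8 kcal/mol: by -0.2 kcal/mol. That move has a median of +0.1 kcal/mol in its class (75 steps computed alike) and runs from -0.2 kcal/mol to +0.4 kcal/mol in eight of ten: this step lies at the lower edge of that span. In the median the class hardly moves, by +0.1 kcal/mol: what matters is the allowance; the barrier at B3LYP-D3(BJ)/def2-SVP of a next step computed alike is estimated by its barrier at B3LYP/def2-SVP with the class's median added, give or take 0.3 kcal/mol: it held in eight of ten or more of these steps. If nothing is added, this step's barrier at B3LYP/def2-SVP is 0.2 kcal/mol off the one at B3LYP-D3(BJ)/def2-SVP; the sum with the median, 61.1 kcal/mol, is 0.3 kcal/mol off, within the allowance; for this one step adding the median widens the miss. This step is itself among the 75 steps counted.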